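The alkene `C[Si](C)(C)/[CH:2]=[CH:3]/C` bears a trimethylsilyl group on C2 and a methyl group on C3, and each of these two carbons also bears one hydrogen. The three-atom partner `[N-:7]=[N+:6]=[O:8]` has a nitrogen end, N7, and an oxygen end, O8, with N6 between them. N6 carries the formal positive charge and N7 the formal negative one.

Which ends can meet? The two ends of the three-atom partner can add across the double bond in two ways, and the alkene carbons differ by their substituents. In the trimethylsilyl-bearing carbon at nitrogen path, drawn as `[N-:7]=[N+:6]=[O:8].C[Si](C)(C)/[CH:2]=[CH:3]/C>>C[Si](C)(C)[C@H:2]1[N:7]=[N:6][O:8][C@@H:3]1C`, the new bonds are N7-C2 and O8-C3. In the trimethylsilyl-bearing carbon at oxygen path, drawn as `[N-:7]=[N+:6]=[O:8].C[Si](C)(C)/[CH:2]=[CH:3]/C>>C[Si](C)(C)[C@@H:2]1[O:8][N:6]=[N:7][C@H:3]1C`, the new bonds are O8-C2 and N7-C3. Two bonds form on either path, and each product is a five-membered ring of C2, C3, N6, N7 and O8. On either path C2-C3 drops to a single bond, and O8-N6 drops to a single bond.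

Which pairing should have the lower barrier? The forecaster reasoned that the three-atom partner would act as the electrophile toward the alkene. It reasoned that N7 would form its bond first and that O8 would close the ring later. Positive character should then gather on the alkene carbon next to the new nitrogen bond. The forecaster argued that C3 would suit that charge, because the carbon-silicon bond on C2 could donate into it and the methyl group on C3 would help further. The reverse pairing would push positive character onto C2, and the forecaster thought that the silyl group would disfavour this. The forecaster expected that the path joining N7 to C2 and O8 to C3 would have the lower barrier. The forecaster judged that a weakly polarised partner and mildly donating substituents would leave a real but small gap between the barriers.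

Unless the sentence names something else, read every energy as electronic energy at ωB97M-V/def2-TZVP on geometries from B3LYP-D3(BJ)/def2-SVP in the gas phase and every barrier as measured from the separated molecules. The blind forecast that the trimethylsilyl-bearing carbon at nitrogen path would have the lower barrier holds: the barrier in electronic energy above the separated molecules at ωB97M-V/def2-TZVP//B3LYP-D3(BJ)/def2-SVP in the gas phase on the trimethylsilyl-bearing carbon at nitrogen path, 26.4 kcal/mol, is lower than that on the trimethylsilyl-bearing carbon at oxygen path, 27.7 kcal/mol. On the size of the gap, the blind forecast of 2.0 kcal/mol for the gap by which the trimethylsilyl-bearing carbon at nitrogen path would lie below the other, both barriers taken in electronic energy above the separated molecules at ωB97M-V/def2-TZVP//B3LYP-D3(BJ)/def2-SVP in the gas phase, came out 0.7 kcal/mol too large, which counts as a hit.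

What do the two saddle points look like? In each, the reacting atoms form a ring of five atoms. The road to `C[C@H:3]1[O:8][N:6]=[N:7][C@@H:2]1[Si](C)(C)C` passes through a structure with O8-C3 at 2.09 Å and N7-C2 at 2.03 Å at the transition state of the trimethylsilyl-bearing carbon at nitrogen path. The road to `C[C@@H:3]1[N:7]=[N:6][O:8][C@H:2]1[Si](C)(C)C` passes through a structure with O8-C2 at 2.11 Å and N7-C3 at 1.99 Å at the transition state of the trimethylsilyl-bearing carbon at oxygen path.

How far apart do the two barriers stand? The barrier in electronic energy above the separated molecules at ωB97M-V/def2-TZVP//B3LYP-D3(BJ)/def2-SVP in the gas phase of the trimethylsilyl-bearing carbon at oxygen path lies 1.3 kcal/mol above that of the trimethylsilyl-bearing carbon at nitrogen path. The trimethylsilyl-bearing carbon at nitrogen path is favoured over the trimethylsilyl-bearing carbon at oxygen path, of the paths computed.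

What sets the two saddle points apart? The charges are IAO charges and the bond orders are of Wiberg's kind, in the IAO basis, at B3LYP-D3(BJ)/def2-SVP. On position along the path, the transition state of the trimethylsilyl-bearing carbon at nitrogen path is early, while the transition state of the trimethylsilyl-bearing carbon at oxygen path is central. The two paths are about the same in the charge on O8 and the charge on N7, all at the transition state. The next atoms to look at are the alkene carbons. The calculation places -0.41 e on C2 at the transition state of the trimethylsilyl-bearing carbon at nitrogen path and -0.03 e on C3. On the rival path it places -0.35 e on C2 at the transition state of the trimethylsilyl-bearing carbon at oxygen path and -0.09 e on C3.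

And the two ring products? The reaction energy in electronic energy between the separate, relaxed molecules of the two sides at ωB97M-V/def2-TZVP//B3LYP-D3(BJ)/def2-SVP in the gas phase on the trimethylsilyl-bearing carbon at oxygen path, -11.0 kcal/mol, is higher than that on the trimethylsilyl-bearing carbon at nitrogen path, -13.6 kcal/mol.

One last question concerns the method behind the geometries. The barrier in electronic energy above the separated molecules at B3LYP-D3(BJ)/def2-SVP in the gas phase on the trimethylsilyl-bearing carbon at nitrogen path, 20.6 kcal/mol, is lower than that on the trimethylsilyl-bearing carbon at oxygen path, 21.7 kcal/mol.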